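Let us start with what is drawn on the board. The reactant `FC(F)(F)[c:3]1[c:11]([O:6][CH2:13][CH:7]=[CH2:1])[cH:8][cH:5][cH:12][cH:10]1` is a benzene ring with two neighbours on adjacent carbons: C11 carries the oxygen O6 with its allyl chain C13, C7, C1, and C3 next to it carries the trifluoromethyl group. The product `FC(F)(F)[C@@:3]1([CH2:1][CH:7]=[CH2:13])[C:11](=[O:6])[CH:8]=[CH:5][CH:12]=[CH:10]1` has the allyl chain on C3, beside that same trifluoromethyl group, and O6 has become a ketone oxygen on C11. Reading one structure against the other, C3-C1 forms and O6-C13 breaks. C13-C7 rises to a double bond while C7-C1 drops to a single bond, and C11-O6 rises to a double bond. The six atoms C3, C11, O6, C13, C7 and C1 make up the ring at the transition state, and its shape is a chair.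

What would one expect from this alone? The forecaster reasoned that a strong carbonyl is gained but that the benzene ring's stabilisation should be given up in the same step. It thought that a quaternary C3 bearing both groups would push the balance further toward thermoneutral, and it expected the dienone to end slightly below the ether. For the barrier, the forecaster argued that the transition state should already pay part of the cost of dearomatising. It expected the trifluoromethyl group on the carbon that takes the new bond to add somewhat to the climb.

Now we need an energy, and a convention for it: barriers are counted from the reactant at its lowest located minimum; unless something else is named they are given in electronic energy, in the gas phase, at ωB97M-V/def2-TZVP//B3LYP-D3(BJ)/def2-SVP. For our saddle point the calculation gives a barrier in electronic energy above the reactant at its lowest located minimum at ωB97M-V/def2-TZVP//B3LYP-D3(BJ)/def2-SVP in the gas phase that comes to 41.8 kcal/mol. Against that number, the blind forecast of 33.0 kcal/mol for the barrier in electronic energy above the reactant at its lowest located minimum at ωB97M-V/def2-TZVP//B3LYP-D3(BJ)/def2-SVP in the gas phase came out 8.8 kcal/mol too low. The two sides are separated by a 10.3 kcal/mol reaction energy in electronic energy between the separate, relaxed molecules of the two sides at ωB97M-V/def2-TZVP//B3LYP-D3(BJ)/def2-SVP in the gas phase. The blind forecast of -2.0 kcal/mol for the reaction energy in electronic energy between the separate, relaxed molecules of the two sides at ωB97M-V/def2-TZVP//B3LYP-D3(BJ)/def2-SVP in the gas phase came out 12.3 kcal/mol too low.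

We walk through the kinds of energy next. With vibrations at their zero point we have a barrier in electronic energy with zero-point energy above the reactant at its lowest located minimum at ωB97M-V/def2-TZVP//B3LYP-D3(BJ)/def2-SVP in the gas phase that comes to 40.3 kcal/mol. The enthalpy of activation is the heat content of the saddle point minus that of the reactant, thermal terms included. Here we find a barrier in enthalpy above the reactant at its lowest located minimum at ωB97M-V/def2-TZVP//B3LYP-D3(BJ)/def2-SVP in the gas phase that comes to 39.9 kcal/mol. The harmonic treatment yields a barrier in free energy (harmonic, 1 atm) above the reactant at its lowest located minimum at ωB97M-V/def2-TZVP//B3LYP-D3(BJ)/def2-SVP in the gas phase that comes to 41.6 kcal/mol. Treating the soft vibrations differently, we arrive at a barrier in free energy (low modes after Grimme, 1 atm) above the reactant at its lowest located minimum at ωB97M-V/def2-TZVP//B3LYP-D3(BJ)/def2-SVP in the gas phase that comes to 41.0 kcal/mol. At the other standard state the same treatment leaves a barrier in free energy (low modes after Grimme, 1 M) above the reactant at its lowest located minimum at ωB97M-V/def2-TZVP//B3LYP-D3(BJ)/def2-SVP in the gas phase that comes to 41.0 kcal/mol.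

Then the level, on unchanged geometries: with the saddle point and the minima on both sides kept as optimised at B3LYP-D3(BJ)/def2-SVP, the barrier in electronic energy above the reactant at its lowest located minimum in the gas phase comes to 35.7 kcal/mol at B3LYP-D3(BJ)/def2-SVP, 34.6 kcal/mol at B3LYP-D3(BJ)/def2-TZVP, 39.2 kcal/mol at PBE0-D3(BJ)/def2-SVP and 41.8 kcal/mol at ωB97M-V/def2-TZVP. On the basis set, going from B3LYP-D3(BJ)/def2-SVP to B3LYP-D3(BJ)/def2-TZVP//B3LYP-D3(BJ)/def2-SVP, in electronic energy in the gas phase, lowers the barrier, counted from the reactant at its lowest located minimum, by 1.1 kcal/mol. On the functional, going from B3LYP-D3(BJ)/def2-SVP to PBE0-D3(BJ)/def2-SVP//B3LYP-D3(BJ)/def2-SVP, in electronic energy in the gas phase, raises the barrier, counted from the reactant at its lowest located minimum, by 3.5 kcal/mol.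

The medium comes at the end. Going from the gas phase to the SMD (solvation model based on density) continuum model of toluene at B3LYP-D3(BJ)/def2-SVP, in electronic energy, moves the barrier, counted from the reactant at its lowest located minimum, by 0.4 kcal/mol, which counts as about the same. For the polar solvent, going from the gas phase to the SMD (solvation model based on density) continuum model of acetonitrile at B3LYP-D3(BJ)/def2-SVP, in electronic energy, moves the barrier, counted from the reactant at its lowest located minimum, by 0.8 kcal/mol, which counts as about the same.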